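The bonds to be made and broken in `c1ccc(C(NC[CH2:4][NH:2]C(=O)c2cccc(O)c2O)=O)c(c1O)O.c1cccc2C(=O)[N:8]([O:7])C(c21)=O>>[NH:2](C(=O)c1cccc(c1O)O)[CH:4]CNC(c1c(O)c(ccc1)O)=O.c12c(C(=O)[N:8](C1=O)[OH:7])cccc2` are H4-O7, which forms, and C4-H4, which breaks. The drawing shows a hydrogen atom transfer to the phthalimide N-oxyl radical.

C4 is a methylene carbon of the two-carbon chain that links the two amide nitrogens of the substrate. H4 is one of its two hydrogens, and its other neighbours are the second chain carbon and N2. N2 is an amide nitrogen, acylated by a benzoyl group with two adjacent hydroxyl groups on its ring, and the other amide nitrogen carries the same benzoyl group. The phthalimide oxyl holds a five-membered ring with two carbonyl groups, fused to a benzene ring. Its ring nitrogen N8 stands between the two carbonyl groups and bears O7, drawn with an unpaired electron. In the products C4 bears the unpaired electron beside N2, and O7 carries the former H4 as a hydroxyl group on N8. The aromatic rings, hydroxyl groups and carbonyl groups are drawn alike on the two sides of the arrow.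

How long are the breaking and forming bonds at the transition state? And what becomes of N2-C4 and N8-O7, the bonds beside the reacting atoms, both drawn single on the two sides of the arrow?

C4 holds H4 with a C4-H4 separation of 1.09 Å in the path's first minimum. H4 is shared by C4 and O7, with H4-O7 of length 1.27 Å and C4-H4 at 1.29 Å at the saddle. O7 holds the former H4 with H4-O7 measuring 0.99 Å at the path's product end. For the bond between C4 and N2, the three structures give an N2-C4 separation of 1.45 Å at the reactant end, an N2-C4 distance of 1.40 Å at the saddle and an N2-C4 distance of 1.36 Å in the path's last minimum. The same three structures give for N8-O7 an N8-O7 distance of 1.25 Å at the reactant end, an N8-O7 distance of 1.32 Å at the saddle point and an N8-O7 distance of 1.36 Å at the product end.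

How large is the barrier, and how do the two sides of the arrow compare in energy? For the energies, barriers are counted from the complex of both partners, in gas-phase electronic energy. Geometries and energies rest on the neural network potential OrbMol v2. The potential approximates ωB97M-V/def2-TZVPD. A small network taught on related steps at the potential's target DFT level corrected the electronic energies. The step faces a barrier of 21.4 kcal/mol. Its balance is a 4.0 kcal/mol reaction energy between the minima at either end, the products lying together as one complex. The barrier counts from a single conformer and arrangement of the partners, and a lower one may exist. Zero-point energy is not part of the electronic energies, while a hydrogen moves in this step. The drawing leaves out a hydrogen bond from the former H4 to a carbonyl oxygen (two bonds from N2), present at the end. A hydrogen bond that is not drawn joins a hydroxyl hydrogen of the substrate that stays on its atom to a carbonyl oxygen of the phthalimide oxyl (two bonds from N8) at the start and at the transition state. Not drawn is a hydrogen bond at the saddle point and at the end, from a hydrogen on nitrogen that stays on its atom to a hydroxyl oxygen (four bonds from N2).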